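You ask: how high is the barrier of this azide and alkyne step, and how far does that number differ from one level of theory to another?

Start with the drawing: `Fc1ccc([N:9]=[N+:8]=[N-:4])cc1.COC(=O)C[C:6]#[CH:2]>>COC(=O)C[c:6]1[n:4][n:8][n:9](-c2ccc(F)cc2)[cH:2]1`. On the azide, N9 carries the fluorophenyl ring, N8 is the central nitrogen with the formal positive charge, and N4 is the free end with the formal negative charge. On the alkyne, C2 is the terminal carbon and carries a hydrogen, while C6 carries the methylene group that leads on to the methyl ester. The drawing joins the ends of the two molecules: N9-C2 forms and N4-C6 forms. The product carries a five-membered ring, with the fluorophenyl group on one nitrogen and the ester side chain on a carbon.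

The step drawn here, read from left to right, is a 1,3-dipolar cycloaddition of an azide to an alkyne.

The saddle point and the minima on both sides were optimised at B3LYP-D3(BJ)/def2-SVP, and each other level is a single point on those geometries. How high is the barrier at the level of the geometry? What do the other levels give for this same saddle point, and how far does each lie from the first number?

One convention comes ahead of any number: the setting, unless another is named: electronic energy, B3LYP-D3(BJ)/def2-SVP, the gas phase, with a barrier measured from the separated molecules. The calculation finds a 14.3 kcal/mol barrier in electronic energy above the separated molecules at B3LYP-D3(BJ)/def2-SVP in the gas phase. Take the two single points with the same basis set as the geometry next. The first of them yields a 14.2 kcal/mol barrier in electronic energy above the separated molecules at PBE0-D3(BJ)/def2-SVP//B3LYP-D3(BJ)/def2-SVP in the gas phase. The second yields an 18.5 kcal/mol barrier in electronic energy above the separated molecules at ωB97X-D/def2-SVP//B3LYP-D3(BJ)/def2-SVP in the gas phase. The remaining single point, with a basis set of its own, returns a 20.1 kcal/mol barrier in electronic energy above the separated molecules at M06-2X/6-311+G(d,p)//B3LYP-D3(BJ)/def2-SVP in the gas phase.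

Now the reaction energies, in the same order of levels. The step starts from a -74.7 kcal/mol reaction energy in electronic energy between the separate, relaxed molecules of the two sides at B3LYP-D3(BJ)/def2-SVP in the gas phase. The next entry is a -83.9 kcal/mol reaction energy in electronic energy between the separate, relaxed molecules of the two sides at PBE0-D3(BJ)/def2-SVP//B3LYP-D3(BJ)/def2-SVP in the gas phase. Then comes a -81.4 kcal/mol reaction energy in electronic energy between the separate, relaxed molecules of the two sides at ωB97X-D/def2-SVP//B3LYP-D3(BJ)/def2-SVP in the gas phase. The series closes with a -74.1 kcal/mol reaction energy in electronic energy between the separate, relaxed molecules of the two sides at M06-2X/6-311+G(d,p)//B3LYP-D3(BJ)/def2-SVP in the gas phase.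

That leaves your second question, the shift of each barrier against the level of the geometry. Here is the first single point: from B3LYP-D3(BJ)/def2-SVP to PBE0-D3(BJ)/def2-SVP//B3LYP-D3(BJ)/def2-SVP the barrier, counted from the separated molecules, moves by 0.1 kcal/mol: the two values count as about the same; both barriers are in electronic energy in the gas phase. For the second, from B3LYP-D3(BJ)/def2-SVP to ωB97X-D/def2-SVP//B3LYP-D3(BJ)/def2-SVP the barrier, counted from the separated molecules, rises by 4.2 kcal/mol; both barriers are in electronic energy in the gas phase. And for the remaining one, from B3LYP-D3(BJ)/def2-SVP to M06-2X/6-311+G(d,p)//B3LYP-D3(BJ)/def2-SVP the barrier, counted from the separated molecules, rises by 5.8 kcal/mol; both barriers are in electronic energy in the gas phase.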